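In `C[C:9](C)=[S+:1][O-:8].C[C:7]#[C:5]c1ccc(Br)cc1>>C[C:9]1(C)[S:1][O:8][C:5](c2ccc(Br)cc2)=[C:7]1C` the bonds to make are C9-C7 and O8-C5, while C9-S1 drops to a single bond and C7-C5 drops from a triple to a double bond. As drawn, from left to right, this step is a 1,3-dipolar cycloaddition of a sulfine (a thiocarbonyl oxide) to an alkyne.

The sulfine `C[C:9](C)=[S+:1][O-:8]` is a short chain of three heavy atoms: C9, S1, O8. C9 carries two methyl groups and is joined to S1 by a double bond. S1 carries a formal positive charge, and O8, at the end of the chain, carries a formal negative charge. The two ends of this chain, C9 and O8, are the atoms that take up new bonds.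

The alkyne `C[C:7]#[C:5]c1ccc(Br)cc1` is an internal one, with a substituent on each end of the triple bond. C7 carries a methyl group. C5 carries a phenyl ring with a bromine para to the alkyne. As drawn, the carbon end of the sulfine goes to the methyl-bearing alkyne carbon, and the oxygen end goes to the aryl-bearing alkyne carbon.

The product `C[C:7]1=[C:5](c2ccc(Br)cc2)[O:8][S:1][C:9]1(C)C` is a neutral molecule with a new five-membered ring, made of three carbons, one sulfur and one oxygen. C9 now bears its two methyl groups, S1 and C7, all through single bonds. S1 has lost its formal charge and bears C9 and O8. O8 has also lost its formal charge and links S1 to C5. C7 keeps its methyl group and C5 its bromophenyl ring, and these two carbons share the one double bond of the ring.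

Barriers from the complex of the two partners, in electronic energy, in the gas phase, on geometries optimised at B3LYP-D3(BJ)/def2-SVP. This step's barrier is 28.5 kcal/mol at B3LYP/def2-SVP and 26.1 kcal/mol at B3LYP-D3(BJ)/def2-SVP: it moves by -2.4 kcal/mol. The 42 steps of its class computed alike show -2.6 kcal/mol in the median for that change, eight of ten between -4.0 kcal/mol and -1.8 kcal/mol: this step lies inside that span. The barrier at B3LYP/def2-SVP with the class's median added came within 1.4 kcal/mol of the barrier at B3LYP-D3(BJ)/def2-SVP in eight of ten or more of these steps: allow for as much on a next step of the class. For this step the sum is 25.9 kcal/mol and the barrier at B3LYP-D3(BJ)/def2-SVP 26.1 kcal/mol: 0.2 kcal/mol apart, within the allowance; with nothing added the two barriers lie 2.4 kcal/mol apart; this step is itself among the 42 steps counted.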